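`CC[C:7](CC)([CH2:8]C(F)(F)F)[S@:3](C)=[O:5]`

Both reactions keep the same reacting core. A sulfur, S3, bears a methyl group and the oxygen O5 and is bonded to C7; C7 also carries two ethyl groups and C8, and C8 carries the hydrogen H8. The trifluoromethyl member is drawn as `CC[C:7](CC)([CH2:8]C(F)(F)F)[S@:3](C)=[O:5]>>CC[C:7](CC)=[CH:8]C(F)(F)F.C[S:3][OH:5]`, the methyl member as `CC[C:7](CC)([CH2:8]C)[S@@:3](C)=[O:5]>>CC[C:7](CC)=[CH:8]C.C[S:3][OH:5]`. In each, H8-O5 forms, H8-C8 breaks and C7-S3 breaks, all in the same step, and C8-C7 rises to a double bond while S3-O5 drops to a single bond. The product side holds an alkene and `CSO`.

The one change sits on C8 itself: the trifluoromethyl member has a trifluoromethyl group there, the methyl member a methyl group. The group stands directly on an atom that gives up a bond, H8-C8, and one atom away from C7, which gives up C7-S3. What does this change do to the barrier? Does it reach only the bond at C8, or also C7-S3 on the neighbouring carbon? And where does each reaction end in energy?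

The energies need a common footing. The setting, unless another is named: electronic energy, ωB97M-V/def2-TZVP//B3LYP-D3(BJ)/def2-SVP, the gas phase, with a barrier measured from the reactant at its lowest located minimum. For the barrier itself, going from the trifluoromethyl member to the methyl member raises the barrier in electronic energy above the reactant at its lowest located minimum at ωB97M-V/def2-TZVP//B3LYP-D3(BJ)/def2-SVP in the gas phase by 1.3 kcal/mol, from 31.2 kcal/mol to 32.5 kcal/mol.

Now the two transition states, one bond at a time. The bond orders are of Wiberg's kind, in the IAO basis, at B3LYP-D3(BJ)/def2-SVP. As to the position on the path, the transition state is central in both members. The group stands on C8, and the bond to ask about next is H8-C8, with H8-O5 on the other side of the moving hydrogen. Here the calculation finds that the two members are about the same in the mean share of their change in bond order that the three forming and breaking bonds have made, the share of its change in bond order that H8-O5 has made, the share of its change in bond order that H8-C8 has made and the synchronicity, all at the transition state.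

The remaining bond is C7-S3, on the carbon next to the changed group. How far has it come in each member? In the computed structures, the share of its change in bond order that C7-S3 has made at the transition state of the methyl member, 57%, is larger than that at the transition state of the trifluoromethyl member, 51%.

How do the bonds stand against one another within each member? At the transition state of the trifluoromethyl member, H8-O5, H8-C8 and C7-S3 are about equally far along. The saddle point of the methyl member is described through the two bonds to H8: at the transition state of the methyl member, H8-C8 and H8-O5 are about equally far along.

Where does each step end? The reaction energy in electronic energy between the separate, relaxed molecules of the two sides at ωB97M-V/def2-TZVP//B3LYP-D3(BJ)/def2-SVP in the gas phase for the trifluoromethyl member, 15.7 kcal/mol, and that for the methyl member, 15.1 kcal/mol, are about the same.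

One further comparison returns to the barrier: the barrier in electronic energy above the reactant at its lowest located minimum at B3LYP-D3(BJ)/def2-SVP in the gas phase for the trifluoromethyl member, 20.5 kcal/mol, and that for the methyl member, 20.8 kcal/mol, are about the same.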